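`C[Si](C)(C)C[C:6]1=[C:1](C)[CH2:4][N:5]=[N:8][CH2:2]1>>C[Si](C)(C)C[C:6]([C:1](C)=[CH2:4])=[CH2:2].[N:8]#[N:5]`

`C[C:1]1=[C:6](F)[CH2:2][N:8]=[N:5][CH2:4]1>>C[C:1]([C:6](F)=[CH2:2])=[CH2:4].[N:8]#[N:5]`

The two reactions drawn here belong to one class: read from left to right, each is a retro-Diels-Alder loss of dinitrogen from a 3,6-dihydropyridazine to a diene.

What stays the same in the (trimethylsilyl)methyl member and the fluoro member is the ring: each reactant is a six-membered ring with two adjacent nitrogen atoms joined by a double bond and one carbon-carbon double bond. The labels run alike in both members: C2 is bonded to N8, N8 to N5, N5 to C4, C4 to C1, C1 to C6, and C6 back to C2, with the double bonds at N5-N8 and C6-C1. C1 carries a methyl group in both. The two bonds that break are C2-N8 and C4-N5, and no bond forms between atoms that were apart. C2-C6 and C1-C4 each rise to a double bond, C6-C1 drops to a single bond, and N5-N8 rises to a triple bond. The one group that is changed sits on C6: a (trimethylsilyl)methyl group in one member, a fluorine atom in the other. C6 is directly bonded to C2, an atom that loses its bond to N8, and the bond from C6 to the changed group stays intact. The products are dinitrogen, made of N5 and N8, and an open-chain diene with methylene ends at C2 and C4, the methyl group on C1 and the changed group on C6.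

Each structure is optimised at B3LYP-D3(BJ)/def2-SVP, and the harmonic frequencies are computed on it at the same level; which barrier is the lower is said only for gaps over 1.0 kcal/mol; the level and the medium stay the same throughout: B3LYP-D3(BJ)/def2-SVP, in the gas phase; the two barriers have the same kind of zero: the reactant at its lowest located minimum; a free energy here means 298.15 K and an ideal gas at 1 atm for every molecule.

The (trimethylsilyl)methyl member's barrier stands at 12.5 kcal/mol and the fluoro member's at 10.7 kcal/mol in electronic energy; between the two lies a gap of 1.8 kcal/mol, the fluoro member being the lower.

In free energy the barrier is 10.5 kcal/mol for the (trimethylsilyl)methyl member and 8.1 kcal/mol for the fluoro member; the fluoro member's is the lower by 2.4 kcal/mol.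

The change from electronic energy to free energy moves the (trimethylsilyl)methyl member's barrier by -2.0 kcal/mol and the fluoro member's by -2.6 kcal/mol; the fluoro member's barrier less the (trimethylsilyl)methyl member's makes a gap of -1.8 kcal/mol before the change and of -2.4 kcal/mol after, a move of 0.6 kcal/mol.

Over 315 counted pairs, made of 253 reactions of this class, by size, the median move is 1.8 kcal/mol for a barrier and 0.4 kcal/mol for a gap, and eight gaps of ten move by 0.7 kcal/mol or less; of the 144 pairs with a called gap in electronic energy the order is the same in free energy for 120, the other way round for none and too close to call for 24; this pair is one of those counted.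

Where a further pair of the class comes in, the gap in electronic energy stands for the gap in free energy, give or take 0.7 kcal/mol in eight cases of ten; a barrier by itself moves by 1.8 kcal/mol in the median, at least twice as far as a gap (0.4 kcal/mol); how true the harmonic treatment is lies outside these numbers.

This pair's own move of the gap, 0.6 kcal/mol, lies within the 0.7 kcal/mol that covers eight cases of ten; and the order stands: the lower barrier is the fluoro member's in electronic energy and in free energy.

How often such an estimate holds was counted on some computed cases of the class; for further cases it may hold less often.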